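`c1(c(cccc1)N)NC(=O)c1ccc(cc1)CN1[C@H](C[C:1](c2ccccc2)=[CH2:9])c2c(C(C1)=C)cccc2.[CH2:3][N:2](C)C`

How high does the barrier lie, and how long is C9-C3 at the saddle point, in the reaction `c1(c(cccc1)N)NC(=O)c1ccc(cc1)CN1[C@H](C[C:1](c2ccccc2)=[CH2:9])c2c(C(C1)=C)cccc2.[CH2:3][N:2](C)C>>c1cc2C(CN(Cc3ccc(C(=O)Nc4c(cccc4)N)cc3)[C@@H](c2cc1)C[C:1](c1ccccc1)[CH2:9][CH2:3][N:2](C)C)=C`?

On seeing the structures, the forecaster thought that trading a pi bond for a sigma bond should make the step strongly exothermic. It reasoned that the delocalised tertiary benzylic radical at C1 would add to this. It expected the transition state to be early, with a long forming bond between C9 and C3. The forecaster reasoned that the lone pair on N2 would stabilise the radical centre at C3 and make it somewhat less reactive than a simple primary alkyl radical. It argued that losing this amino stabilisation would add to the barrier. The forecaster argued that dispersion contact would bind the radical to the large aromatic substrate. It reasoned that part of this contact would be lost at the transition state, and that this loss would raise the barrier.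

What happens here is an addition of a carbon radical at the methylene end of a vinyl arene.

In the substrate, C1 is double-bonded to the methylene carbon C9 and bears the phenyl group. In the dimethylaminomethyl radical, C3 is the radical carbon on N2, and N2 carries two methyl groups. In the product, C9-C3 is a new bond, C9-C1 falls to a single bond, and the unpaired electron sits on C1.

Both energies and geometries rest on a neural network potential named OrbMol v2. Gas-phase electronic energy is meant, counted from the partners' complex.

For this addition, the calculation arrives at a barrier that comes to 5.3 kcal/mol. The blind forecast of 7.5 kcal/mol for the barrier lay 2.2 kcal/mol too high. The step comes with a -25.1 kcal/mol reaction energy between the minima at either end. The barrier starts from one arrangement and conformer of the partners, and a lower one may exist.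

Now the geometry. The alkene bond of the substrate appears in the calculation with a C9-C1 separation of 1.33 Å at the reactant end, C9-C1 measuring 1.36 Å at the saddle and C9-C1 measuring 1.50 Å at the end of the path. For the bond within the radical, the optimised structures have N2-C3 at 1.38 Å at the reactant end, N2-C3 measuring 1.38 Å at the transition state and N2-C3 measuring 1.45 Å at the path's end. For the bond between the two partners, the geometries hold C9-C3 measuring 1.55 Å at the product end of the path and C9-C3 measuring 2.34 Å in the transition structure. The forecast of 2.33 Å for C9-C3 lay 0.01 Å too short. The potential stands in for ωB97M-V in def2-TZVPD.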